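`C=C/[CH:4]=[N+:6](/C)[O-:5].CO[C:2]#[CH:1]`

Notes to self on this step. Start with the groups. In the nitrone, C4 carries a vinyl group and a hydrogen and is double-bonded to N6; N6 carries a methyl group and O5, with the formal plus on nitrogen and the formal minus on oxygen. In the alkyne, C2 bears a methoxy group and C1 bears a hydrogen. The step as drawn: `C=C/[CH:4]=[N+:6](/C)[O-:5].CO[C:2]#[CH:1]>>C=C[C@H:4]1[N:6](C)[O:5][C:2](OC)=[CH:1]1`. C4-C1 and O5-C2 form. C4-N6 drops to a single bond, and C1-C2 ends as a double bond. The product holds a five-membered ring.

The step drawn here, read from left to right, is a 1,3-dipolar cycloaddition of a nitrone to an alkyne.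

The forecaster reasoned that the alkyne would have to bend and that the nitrone would lose its conjugation, at a cost to the barrier. The vinyl group on C4 should raise that cost slightly through the extended conjugation that would be broken. The methoxy group should lower it by narrowing the frontier orbital gap. The forecaster pictured C4-C1 as advanced at the transition state, which should keep the barrier in check. Trading the weak pi system of the alkyne for sigma bonds should make the step strongly exothermic. The forecaster judged that the enol ether retained and the nitrone conjugation lost would partly offset each other.

Now the calculation. For everything below, unless the sentence names something else, read every energy as electronic energy at ωB97M-V/def2-TZVP on geometries from B3LYP-D3(BJ)/def2-SVP in the gas phase and every barrier as measured from the separated molecules. At the transition state the reacting atoms form a ring of five atoms. The calculation finds a barrier of 13.0 kcal/mol in electronic energy above the separated molecules at ωB97M-V/def2-TZVP//B3LYP-D3(BJ)/def2-SVP in the gas phase. As for the height of that climb, the blind forecast of 15.0 kcal/mol for the barrier in electronic energy above the separated molecules at ωB97M-V/def2-TZVP//B3LYP-D3(BJ)/def2-SVP in the gas phase lies 2.0 kcal/mol over the calculated value and counts as a hit.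

Next, the kinds of energy. Zero-point energy is the vibrational energy a molecule retains even in its lowest vibrational state. With that term included, the step has a barrier of 13.9 kcal/mol in electronic energy with zero-point energy above the separated molecules at ωB97M-V/def2-TZVP//B3LYP-D3(BJ)/def2-SVP in the gas phase. Enthalpy comes next, with a barrier of 13.3 kcal/mol in enthalpy above the separated molecules at ωB97M-V/def2-TZVP//B3LYP-D3(BJ)/def2-SVP in the gas phase. Moving to free energy, the step shows a barrier of 24.5 kcal/mol in free energy (harmonic, 1 M) above the separated molecules at ωB97M-V/def2-TZVP//B3LYP-D3(BJ)/def2-SVP in the gas phase. The treatment of low modes gives a barrier of 25.0 kcal/mol in free energy (low modes after Grimme, 1 M) above the separated molecules at ωB97M-V/def2-TZVP//B3LYP-D3(BJ)/def2-SVP in the gas phase.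

Now the same structures under other methods. With the saddle point and the minima on both sides kept as optimised at B3LYP-D3(BJ)/def2-SVP, the barrier in electronic energy above the separated molecules in the gas phase comes to 8.8 kcal/mol at B3LYP-D3(BJ)/def2-SVP, 8.1 kcal/mol at B3LYP-D3(BJ)/6-31G(d), 13.9 kcal/mol at B3LYP-D3(BJ)/def2-TZVP, 12.8 kcal/mol at M06-2X/6-311+G(d,p) and 13.0 kcal/mol at ωB97M-V/def2-TZVP.

Continuum solvent comes last. Going from the gas phase to the SMD (solvation model based on density) continuum model of toluene at B3LYP-D3(BJ)/def2-SVP, in electronic energy, raises the barrier, counted from the separated molecules, by 2.0 kcal/mol. For the other medium, going from the gas phase to the SMD (solvation model based on density) continuum model of acetonitrile at B3LYP-D3(BJ)/def2-SVP, in electronic energy, raises the barrier, counted from the separated molecules, by 3.7 kcal/mol.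

Last, where the step leads. The path ends with a -49.1 kcal/mol reaction energy in electronic energy between the minima at the two ends of the path at ωB97M-V/def2-TZVP//B3LYP-D3(BJ)/def2-SVP in the gas phase. The blind forecast of -45.0 kcal/mol for the reaction energy in electronic energy between the separate, relaxed molecules of the two sides at ωB97M-V/def2-TZVP//B3LYP-D3(BJ)/def2-SVP in the gas phase lies 10.5 kcal/mol over the calculated value.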